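On seeing the structures, the forecaster thought of a ring-shaped hydrogen shift coupled to a carbon-carbon closure. The open chain is `N[C:8](N[C:6](O)=[C:9](N)[NH2:5])=[O:2]` and the closed form is `[H]/[N:5]=[C:9](\N)[C:6]1(O)N[C:8]1(N)[OH:2]`. What can be read off the drawings alone? C6-C8 forms, and with the nitrogen that already joins these two carbons a ring of three atoms closes. N5-H5 breaks and O2-H5 forms, so the hydrogen passes from nitrogen to the carbonyl oxygen. The reacting atoms N5, C9, C6, C8, O2 and H5 make a ring of six.

What did the forecaster make of this? The forecaster judged the hydrogen shift through the six-atom ring to be geometrically comfortable. It reasoned that the closing of the small ring would be costly. The forecaster argued that C8 would give up the conjugation of its planar urea unit on becoming tetrahedral, and that C6 would give up its conjugation with the neighbouring amino and hydroxyl groups. The forecaster concluded that the product should therefore lie well above the reactant. From that it inferred that the transition state should be late, with the carbon-carbon contact already short and the hydrogen well on its way from nitrogen to oxygen. The forecaster reasoned that the amino groups near C6 would help the attack, while the amino group on C8 would work against it. Adding the ring closure and the two lost conjugated systems, the forecaster expected a barrier above that of an ordinary ene reaction.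

What has to be known to test this? The geometry of the saddle point comes to mind at once. The calculation gives lengths of 1.62 Å for C6-C8 and 1.41 Å for O2-H5 and 1.14 Å for N5-H5 at the transition state. For reference, the hydrogen starts with N5-H5 at 1.02 Å at the reactant end of the path, and the new carbon-carbon bond ends as C6-C8 at 1.50 Å at the product end of the path.

How far has each bond come? A word on definitions is needed here: charges are IAO charges and bond orders are Wiberg bond orders in the IAO basis, at B3LYP-D3(BJ)/def2-SVP. By that count C6-C8 has made 77% of its change in bond order at the transition state, while N5-H5 has made 35% of its change in bond order. On the oxygen side, O2-H5 has made 34% of its change in bond order. As an overall figure, the three forming and breaking bonds have made 48% of their change in bond order on average.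

Which motion carries the system over the top? The saddle point has a single imaginary frequency of 529i cm-1. Within that mode O2-H5 makes up 67% of the stretching of the three forming and breaking bonds in the imaginary mode, and C6-C8 makes up 6% of the stretching of the three forming and breaking bonds in the imaginary mode. As for the sequence, along the path C6-C8 changes before N5-H5, and along the path N5-H5 and O2-H5 change together.

How high is the climb? The convention needs stating: energies are given in electronic energy at ωB97M-V/def2-TZVP//B3LYP-D3(BJ)/def2-SVP in the gas phase, unless something else is named, and a barrier is counted from the minimum at the reactant end of the path. The calculation gives a 36.9 kcal/mol barrier in electronic energy above the minimum at the reactant end of the path at ωB97M-V/def2-TZVP//B3LYP-D3(BJ)/def2-SVP in the gas phase. The closed form is reached with a reaction energy of 23.3 kcal/mol in electronic energy between the minima at the two ends of the path at ωB97M-V/def2-TZVP//B3LYP-D3(BJ)/def2-SVP in the gas phase.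

Now the items one by one. On the carbon-carbon distance: the blind forecast of 1.95 Å for C6-C8 at the transition state came out 0.33 Å too long. On the nitrogen-hydrogen distance: the forecast of 1.35 Å for N5-H5 came out 0.21 Å too long. On the place of the saddle point along the path: the blind forecast that the transition state would be late does not hold: the saddle point is central. On the height of the climb: the blind forecast of 45.0 kcal/mol for the barrier in electronic energy above the minimum at the reactant end of the path at ωB97M-V/def2-TZVP//B3LYP-D3(BJ)/def2-SVP in the gas phase came out 8.1 kcal/mol too high.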